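What could the forecaster see, and what not? It saw the two drawn molecules, the product, and the bonds that change. It saw no energy, no length, no bond order. I start from the same place.

The molecules are `N[N:8]=[CH2:4]` and `C=C(N)[CH:5]=[CH2:9]`. To fix the names: partner A is `[CH2:4]=[N:8]N`, which bears C4, H4 and N8, and partner B is `[CH2:9]=[CH:5]C(=C)N`, which bears C5 and C9. The product is `[H]/[C-:4]=[N+:8](\N)[CH:5](C(=C)N)[CH3:9]`. I read the changes off the drawings. H4 sits on C4 at the start and on C9 at the end. So C4-H4 breaks and C9-H4 forms. N8 becomes attached to C5, so C5-N8 forms. C5-C9 drops to a single bond. In the product C4 carries a formal negative charge and N8 a formal positive one. Both starting molecules are drawn without formal charges.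

Now the forecast. The forecaster pictured the hydrogen passing across while the nitrogen attacks, all within one small cyclic array of the reacting atoms. The forecaster reasoned that a charge-separated product should lie well above two neutral molecules. From this it inferred that the transition state should come late and look like the product. It expected the new bond from nitrogen to carbon to be fairly advanced. It guessed that the hydrogen would sit roughly midway but nearer its new carbon. The forecaster argued that the tight array, the charged product and the lack of any medium should all push the barrier up, and it expected a high one.

That is the expectation. I go to the geometry of the saddle point next, bond by bond.

I take the hydrogen's new bond. The optimised structure has a C9-H4 distance of 1.29 Å at the transition state, set against a C9-H4 distance of 1.10 Å at the product end of the path. The blind forecast of 1.35 Å for C9-H4 at the transition state was 0.06 Å too long, which counts as a hit.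

Then the bond it leaves. C4-H4 goes from a C4-H4 distance of 1.09 Å at the reactant end of the path to a C4-H4 distance of 1.55 Å at the transition state.

Then the nitrogen. In the calculation I find a C5-N8 distance of 2.04 Å, and a C5-N8 distance of 1.50 Å at the product end of the path. On this length, the blind forecast of 1.95 Å for C5-N8 at the transition state was 0.09 Å too short, which counts as a hit.

Lengths alone do not tell me how far each bond has come. I need bond orders. A word on what they mean: charges are IAO charges and bond orders are Wiberg bond orders in the IAO basis, at B3LYP-D3(BJ)/def2-SVP. With that settled, C9-H4 stands at 59% of its change in bond order at the transition state. Next, C4-H4 stands at 63% of its change in bond order. And the heavy-atom bond: C5-N8 stands at 41% of its change in bond order. The carbon-carbon bond of partner B shows a C5-C9 bond order of 1.28. Over the set, the three forming and breaking bonds have made 54% of their change in bond order on average. Where does that place the saddle point along the path? The blind forecast that the transition state would be late does not hold: this is a central transition state.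

Does charge move between the molecules? I check it: partner A has given up 0.09 e of charge at the transition state. On C9 I find -0.29 e on C9 at the reactant end of the path and -0.43 e on C9 at the transition state. On C4 the values are -0.20 e on C4 at the reactant end of the path and -0.27 e on C4 at the transition state.

Now the energy. The convention comes before any value: unless something else is named, an energy here is an electronic energy at ωB97M-V/def2-TZVP on geometries from B3LYP-D3(BJ)/def2-SVP in the gas phase, and a barrier is counted from the separated molecules. I ask what it costs to bend each molecule into shape. For the hydrazone side the calculation finds 59.2 kcal/mol of electronic energy to distort partner A into its transition-state shape at B3LYP-D3(BJ)/def2-SVP in the gas phase. The other side needs 16.4 kcal/mol of electronic energy to distort partner B into its transition-state shape at B3LYP-D3(BJ)/def2-SVP in the gas phase. Against these stands an electronic interaction energy of -34.7 kcal/mol between the two distorted partners at the transition state at B3LYP-D3(BJ)/def2-SVP in the gas phase. On the geometry level itself this comes out as a barrier in electronic energy above the separated molecules at B3LYP-D3(BJ)/def2-SVP in the gas phase that comes to 40.8 kcal/mol.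

One question is left: how high is the climb at the reference level? The answer is a barrier in electronic energy above the separated molecules at ωB97M-V/def2-TZVP//B3LYP-D3(BJ)/def2-SVP in the gas phase that comes to 48.5 kcal/mol. The blind forecast of 42.0 kcal/mol for the barrier in electronic energy above the separated molecules at ωB97M-V/def2-TZVP//B3LYP-D3(BJ)/def2-SVP in the gas phase was 6.5 kcal/mol too low.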